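Two bonds have to be made in `O=c1o[cH:5][cH:1][cH:8][cH:6]1.CC[C:7](C(=O)OC)=[CH2:3]>>CC[C@@:7]1(C(=O)OC)[C@H:6]2C(=O)O[C@H:5]([CH:1]=[CH:8]2)[CH2:3]1`: C6-C7 and C5-C3. The step drawn here, read from left to right, is a Diels-Alder reaction of a 2-pyrone with an alkene. What is the ring on the left? It is a six-membered cyclic ester of five carbons and one oxygen. Start at its carbonyl carbon and you read through C6, C8, C1 and C5 to the ring oxygen. C6 stands beside the carbonyl carbon, C5 beside the ring oxygen, and each carries one hydrogen. Drawn with localised bonds, the ring has double bonds at C1-C5 and C6-C8 and a single bond at C8-C1. And the partner? Its double bond is C7-C3. C3 is a methylene end, and C7 carries an ethyl group and a methyl ester group. Which atoms meet? C7, with its two groups, bonds to C6, and the methylene end C3 bonds to C5. What becomes of the double bonds? C7-C3 drops to a single bond, C1-C5 and C6-C8 each drop to a single bond, and C8-C1 rises to a double bond. What is new in the product? A six-membered carbon ring runs through C5, C1, C8, C6, C7 and C3, and the ester link of oxygen and carbonyl carbon now spans it as a bridge from C5 to C6. C7 has become a carbon with four carbon neighbours.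

In this class two molecules meet at the saddle point; its barriers here are measured from the separated molecules, at B3LYP-D3(BJ)/def2-SVP, gas phase, on that level's own geometries and harmonic frequencies. Vibrations keep half a quantum each even at absolute zero: the zero-point energy; its change on the way to the saddle point goes into the barrier. For this step the calculation gives 11.5 kcal/mol in electronic energy and 12.8 kcal/mol with zero-point energy: its correction is +1.3 kcal/mol. The class is counted over 180 steps: their median correction is +1.5 kcal/mol, and four in five of them fall between +1.3 kcal/mol and +1.7 kcal/mol; the step told here lies at the lower end of that range. The rule to carry over: electronic barrier plus 1.5 kcal/mol gives the barrier with zero-point energy, within 0.2 kcal/mol for at least four in five counted steps. Applied here the rule yields 13.0 kcal/mol, the calculation 12.8 kcal/mol; that leaves 0.2 kcal/mol, which is inside the margin.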